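In the step `C[C:2]1=[C:6]([C:9](=O)[OH:4])C1>>C[C:2]12C[C:6]1([OH:4])[C:9]2=O`, which bonds change in the ring of reacting atoms, and what margin belongs on the barrier of a further step of its class?

The steps of one class all share one pattern of changing bonds between the same elements; in this step a carbon-carbon bond forms, a carbon-oxygen bond forms, a carbon-oxygen bond breaks and a carbon-carbon double bond becomes a single bond; the members are steps that start from one molecule, taken from a public data set and computed anew. The sorting looks at the changing bonds and at which of them share an atom, at nothing beyond in the molecule; the members hold up to 10 non-hydrogen atoms.

The ring of reacting atoms at the saddle point holds four atoms: C2, C6, O4 and C9. The reactant is a cyclopropene, with a ring of three carbons: C2, C6 and an unlabelled methylene carbon. C2 and C6 share the double bond of that ring. C2 bears a methyl group. C6 bears a carboxylic acid group, whose carbon is C9, and C9 carries a carbonyl oxygen and the hydroxyl oxygen O4. In the step, C9-O4 breaks, C6-O4 forms, C9-C2 forms, and C6-C2 drops to a single bond. The product is a bicyclic ketone with two three-membered rings that share the C2-C6 bond, the new ring being C2, C6 and C9. C2 now bears the methyl group and a bond to C9, C6 bears the hydroxyl group, and C9 is a ketone carbon bonded to both C2 and C6.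

Measured from the minimum at the reactant end of the path, the two barriers share one level, B3LYP-D3(BJ)/def2-SVP in the gas phase, which also gave geometries and harmonic frequencies; in this class one molecule passes through the saddle point. A barrier with zero-point energy is the electronic barrier plus the change in the energy that vibrations retain at absolute zero. The electronic barrier of this step, 81.3 kcal/mol, becomes 77.9 kcal/mol with zero-point energy: the correction amounts to -3.4 kcal/mol. Counted over 120 of the class's steps, the correction has a median of -2.5 kcal/mol; the middle four fifths reach from -3.4 kcal/mol to -1.7 kcal/mol; the step told here lies at the lower end of that range. Taking 2.5 kcal/mol off the electronic barrier of each of these steps gave the one with zero-point energy to within 0.9 kcal/mol in at least four cases in five: the margin to keep. For this step the median correction gives 78.8 kcal/mol, the computed barrier 77.9 kcal/mol: a gap of 0.9 kcal/mol, inside the margin.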